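On the drawing of this step, `C=[C:9]([O:5]O)[O:8][C:1](C)=O>>C[C:1](=O)[O:5]O.C=[C:9]=[O:8]`, two oxygen groups share one alkene carbon. C9 carries a hydroperoxy group through O5 and an acetate through O8, and its double bond runs to a methylene end. What is called its class here: steps of two public data sets, computed anew, whose bonds form, break and change in order between the same elements and in the same pattern as this one's.

The starting molecule, `C=[C:9]([O:5]O)[O:8][C:1](C)=O`, is an enol acetate that also carries a hydroperoxide on the same carbon. Bonded to O8 is C1, the carbonyl carbon of the acetate, which bears a methyl group and a carbonyl oxygen. O5 is bonded to C9 and to the outer oxygen of the hydroperoxy group, and that outer oxygen bears a hydrogen. C9 has no hydrogen of its own, and the methylene end holds two. O8 is the bridge between C9 and C1, and O5 hangs on C9 alone among the reacting atoms.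

One molecule goes in and two come out. The C1-O8 bond breaks, and the C9-O5 bond breaks. The C1-O5 bond forms: C1 keeps its methyl group and carbonyl oxygen and now bears O5, which still carries the outer oxygen and its hydrogen, and that molecule is peracetic acid, `C[C:1](=O)[O:5]O`. C9-O8 rises to a double bond: C9 now bears O8 and the methylene end by two double bonds, and O8 is a terminal oxygen in ketene, `C=[C:9]=[O:8]`. The oxygen-oxygen bond, the methyl group and the methylene double bond stand on both sides of the drawing, and no hydrogen changes its atom. At the saddle point C1, O5, C9 and O8 form a ring of four atoms.

Gas phase, electronic energies, barriers from the minimum at the reactant end of the path; the geometries come from B3LYP-D3(BJ)/def2-SVP. Between B3LYP/def2-SVP and B3LYP-D3(BJ)/def2-SVP this step's barrier moves by -0.7 kcal/mol: from 40.7 kcal/mol to 40.0 kcal/mol. The 112 steps of its class computed alike show -0.7 kcal/mol in the median for that change, eight of ten between -1.5 kcal/mol and -0.1 kcal/mol: this step lies inside that span. The barrier at B3LYP/def2-SVP with the class's median added came within 0.8 kcal/mol of the barrier at B3LYP-D3(BJ)/def2-SVP in eight of ten or more of these steps: allow for as much on a next step of the class. For this step too the sum came within the allowance: 40.0 kcal/mol, 0.0 kcal/mol from its barrier at B3LYP-D3(BJ)/def2-SVP; taken as it is, the barrier at B3LYP/def2-SVP misses that at B3LYP-D3(BJ)/def2-SVP by 0.7 kcal/mol; this step is one of the 112 steps counted.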